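What do I read off this step, `C[Se@@:1](=[O:3])[C:9]1(C)CCCCC[CH2:7]1>>C[Se:1][OH:3].C[C:9]1=[CH:7]CCCCC1`, and how high is its barrier?

Start at the selenium, Se1 of the reactant `C[Se@@:1](=[O:3])[C:9]1(C)CCCCC[CH2:7]1`: it carries a methyl group, the oxygen O3 by a double bond, and the ring carbon C9, and it is drawn with a defined configuration. C9 bears a methyl group of its own beside its two ring neighbours, and it has no hydrogen. Its neighbour C7 is a ring methylene, and one of its two hydrogens is H7. The ring has seven carbon atoms, all saturated. The step drawn here, read from left to right, is a selenoxide syn elimination. The H7-C7 bond breaks and the H7-O3 bond forms. The C9-Se1 bond breaks in the same step, and C7-C9 rises to a double bond. The step gives two molecules. One is `C[Se:1][OH:3]`, in which Se1 now bears the methyl group and O3 by a single bond, and O3 bears the former H7. The other is `C[C:9]1=[CH:7]CCCCC1`, whose ring has its new double bond between C7 and C9: C9 bears the methyl group, C7 one hydrogen.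

The two barriers are taken from the reactant at its lowest located minimum; one level serves throughout, B3LYP-D3(BJ)/def2-SVP in the gas phase, for geometries and harmonic frequencies too; in this class one molecule passes through the saddle point. At absolute zero the vibrations still hold energy, the zero-point energy; its change up to the saddle point corrects the electronic barrier. This step's barrier goes from 17.4 kcal/mol in electronic energy to 14.3 kcal/mol with zero-point energy: by -3.1 kcal/mol. Four in five of 158 counted steps of the class show a correction from -3.9 kcal/mol to -3.1 kcal/mol, median -3.6 kcal/mol; this step's correction lies at the upper end of that range. To estimate a further step of this class, take 3.6 kcal/mol off its electronic barrier and expect to be within 0.5 kcal/mol, as for at least four in five counted steps. Here: 13.8 kcal/mol with the median correction, 14.3 kcal/mol by the calculation: 0.5 kcal/mol apart, inside the margin. B3LYP-D3(BJ)/def2-SVP puts this step's electronic barrier too low: on the same geometries ωB97M-V/def2-TZVP gives 27.2 kcal/mol.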